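`C[n:4]1[n:9][cH:5][n:1][n:7]1`

When C5-N1 and N4-N7 break, what stands on each side of this step?

Take the drawing as it stands: `C[n:4]1[n:9][cH:5][n:1][n:7]1>>C[N-:4][N+:9]#[CH:5].[N:1]#[N:7]`. As drawn, from left to right, this step is a loss of dinitrogen from a 2-substituted tetrazole to a nitrile imine.

The reactant is a five-membered ring of four nitrogen atoms and one carbon atom. Its atoms run N4, N9, C5, N1, N7, and N7 is bonded back to N4. A methyl group sits on N4 and a hydrogen sits on C5, while N9, N1 and N7 carry no substituent. Cutting C5-N1 and N4-N7 divides the ring into two fragments. The product side holds no bond between atoms that were unbonded in the ring. One fragment is the pair N1 and N7, joined by a triple bond: this is dinitrogen, a neutral molecule. The other is the chain of C5, N9 and N4, the nitrile imine. In it C5-N9 is drawn as a triple bond, N9 bears a formal positive charge and N4 a formal negative charge.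

The comparison is of electronic energies in the gas phase; reaction energies are differences between the separate, relaxed molecules of the two sides; the two levels differ in how the energy is computed, not in the structures: the geometries are those of B3LYP-D3(BJ)/def2-SVP. At B3LYP-D3(BJ)/def2-SVP this step's reaction energy is 26.7 kcal/mol; at B3LYP-D3(BJ)/def2-TZVP it is 19.9 kcal/mol: a shift of -6.8 kcal/mol. Among the 274 steps counted for this class, the same change of level shifts the reaction energy by -7.1 kcal/mol in the median, by -7.6 kcal/mol to -6.4 kcal/mol in eight of ten; among those counted, this step lies inside that span. With a further step of this class in hand, the class's rule gives that step's reaction energy at B3LYP-D3(BJ)/def2-TZVP as the one at B3LYP-D3(BJ)/def2-SVP less 7.1 kcal/mol; 0.7 kcal/mol is the margin, that span's farthest reach from its median; the margin tells how well the one level can stand in for the other in this class, not how accurate either is. This step by the rule: 26.7 kcal/mol less 7.1 kcal/mol comes to 19.6 kcal/mol; at B3LYP-D3(BJ)/def2-TZVP the calculation gives 19.9 kcal/mol, 0.3 kcal/mol away, inside the margin.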